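`FC(F)(F)[C:6]#[N+:2][S-:4].N#CC/[N:5]=[CH:1]/c1ccccc1`

One change separates our two reactions: the group on C6 of the sulfur-bearing reactant is a hydrogen in one member and a trifluoromethyl group in the other. We draw the trifluoromethyl member on the board: `FC(F)(F)[C:6]#[N+:2][S-:4].N#CC/[N:5]=[CH:1]/c1ccccc1>>N#CC[N:5]1[C:6](C(F)(F)F)=[N:2][S:4][C@H:1]1c1ccccc1`. The hydrogen member has `C#[N+][S-]` as its sulfur-bearing reactant, and the partner `N#CC/N=C/c1ccccc1` stays the same in both.

Let us read the drawing from left to right. C6-N5 is a new bond, and so is S4-C1, while N5-C1 drops to a single bond and C6-N2 drops from a triple to a double bond. The product `N#CC[N:5]1[C:6](C(F)(F)F)=[N:2][S:4][C@H:1]1c1ccccc1` carries a five-membered ring. The varied group sits directly on C6, an atom that gains a bond. S4 stands at the other end of that reactant, beyond N2.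

We have three questions on the board. How high is the barrier in each member? What happens at the new bond on C6? And what happens at the sulfur end?

We need our footing for the energies: unless something else is named, an energy here is an electronic energy at ωB97M-V/def2-TZVP on geometries from B3LYP-D3(BJ)/def2-SVP in the gas phase, and a barrier is counted from the separated molecules. In the calculation, from the hydrogen member to the trifluoromethyl member the barrier in electronic energy above the separated molecules at ωB97M-V/def2-TZVP//B3LYP-D3(BJ)/def2-SVP in the gas phase goes down by 1.7 kcal/mol, from 2.4 kcal/mol to 0.7 kcal/mol.

Now we turn to the two transition states, and by bond order is meant the Wiberg bond order in the IAO basis, at B3LYP-D3(BJ)/def2-SVP. As for the place on the path, the transition state is early in both members. We begin at the carbon that carries the group, and we take the overall progress of the new bonds with it: the two members are about the same in the C6-N5 distance and the mean share of their change in bond order that the two forming bonds have made, all at the transition state.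

Then we move to the sulfur end. How long is S4-C1 in each structure? The optimised geometries answer plainly: S4-C1 at the transition state of the trifluoromethyl member, 3.02 Å, is longer than that bond at the transition state of the hydrogen member, 2.89 Å. How evenly do the two new bonds change? Here the synchronicity at the transition state of the hydrogen member, 0.76, is larger than that at the transition state of the trifluoromethyl member, 0.69.

Where does each step end? At the product side, the reaction energy in electronic energy between the separate, relaxed molecules of the two sides at ωB97M-V/def2-TZVP//B3LYP-D3(BJ)/def2-SVP in the gas phase for the hydrogen member, -46.1 kcal/mol, is higher than that for the trifluoromethyl member, -54.4 kcal/mol. And what does the geometry's own level give for the barriers? For that method, the barrier in electronic energy above the separated molecules at B3LYP-D3(BJ)/def2-SVP in the gas phase for the hydrogen member, -2.2 kcal/mol, is higher than that for the trifluoromethyl member, -5.7 kcal/mol.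

Does the S4-C1 distance at the transition state go along with the barrier in this pair?

In this pair the lower barrier in electronic energy above the separated molecules at ωB97M-V/def2-TZVP//B3LYP-D3(BJ)/def2-SVP in the gas phase goes with the longer S4-C1 distance at the transition state.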